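Start with the two molecules still apart and every bond as drawn. One is `Cl[C:7]#[N+:8][O-:3]`, a chain of three reacting atoms: C7 carries the chlorine and is triply bonded to N8, which bears the formal positive charge, and O3 at the end bears the negative one. The other is `CO/[CH:2]=[CH:4]/[N+](=O)[O-]`, an alkene with a methoxy group on C2 and a nitro group on C4, the two groups trans across the double bond.

The product is `CO[C@H:2]1[C:7](Cl)=[N:8][O:3][C@@H:4]1[N+](=O)[O-]`. Reading it against the starting materials tells what has to happen. C7-C2 forms and O3-C4 forms. That ties the three-atom chain to both ends of the alkene, so a ring of five atoms closes: C2, C7, N8, O3 and C4. Inside the ring the drawn bonds change too. C7-N8 drops to a double bond, and C2-C4 drops to a single bond. The methoxy carbon ends up next to the chlorine-bearing carbon, and the nitro carbon ends up on oxygen.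

That leaves the questions a drawing cannot settle. How high is the barrier? Where on the way from reactants to product does the top of it lie? Do the carbon-carbon bond and the carbon-oxygen bond close as a pair, or does one go and then the other? Is there any stop along the way?

Two conventions before any numbers. For the energies, unless something else is named, an energy here is an electronic energy at B3LYP-D3(BJ)/def2-SVP in the gas phase, and a barrier is counted from the complex of the two partners. For everything about the bonds, the charges are IAO charges and the bond orders are of Wiberg's kind, in the IAO basis.

Now walk the path from the reactant end, and watch the two gaps that have to close, the one between C7 and C2 and the one between O3 and C4. In the calculation, 3% into the stretch of the path in which the bonds change, the electronic energy at B3LYP-D3(BJ)/def2-SVP in the gas phase stands at 11.8 kcal/mol above the complex of the two partners; C7-C2 is 2.46 Å long (bond order 0.08), O3-C4 is 2.57 Å long (0.05).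

The next thing to look for is the top of the hill. The computed path has a barrier in electronic energy above the complex of the two partners at B3LYP-D3(BJ)/def2-SVP in the gas phase that comes to 17.6 kcal/mol. Single-point energies on the same geometries give a barrier in electronic energy above the complex of the two partners at ωB97M-V/def2-TZVP//B3LYP-D3(BJ)/def2-SVP in the gas phase that comes to 20.7 kcal/mol. As for its place, the transition state lies at 31% of the stretch of the path in which the bonds change, and judged by how far the bond changes have come, the transition state is early.

What do the two gaps look like at that spot? There, 31% into the stretch of the path in which the bonds change, the electronic energy at B3LYP-D3(BJ)/def2-SVP in the gas phase stands at 17.6 kcal/mol above the complex of the two partners; C7-C2 is 2.12 Å long (bond order 0.33), O3-C4 is 2.31 Å long (0.21).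

Is there a resting place between the closing of the two bonds? According to the calculation, the path runs in one stage. On the matter of sequence, along the path C7-C2 changes before O3-C4. The markers for this are the points where each new bond is midway through its change: C7-C2 reaches half of its change at 41% of the stretch of the path in which the bonds change, and O3-C4 reaches half of its change at 57% of that stretch.

What remains is the product end. The things to check there are the lengths of the two new ring bonds and where the energy stands relative to the starting complex. Close to the end, 96% into the stretch of the path in which the bonds change, the electronic energy at B3LYP-D3(BJ)/def2-SVP in the gas phase stands at 24.6 kcal/mol below the complex of the two partners; C7-C2 is 1.55 Å long (bond order 0.93), O3-C4 is 1.56 Å long (0.88).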